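`CO[B:5](OC)[C@H:3]1[CH:1]=[CH:4][C:7](OC)=[CH:9]1`

One bond has to be made, B5-C1, and one has to be broken, B5-C3, in the same step. The reaction as drawn is `CO[B:5](OC)[C@H:3]1[CH:1]=[CH:4][C:7](OC)=[CH:9]1>>CO[B:5](OC)[C@@H:1]1[CH:3]=[CH:9][C:7](OC)=[CH:4]1`. The step drawn here, read from left to right, is a [1,5]-sigmatropic shift of a boryl group around a cyclopentadiene ring. The two sides of this step are mirror images of one molecule, which a drawing without stereo marks does not show: the step is degenerate.

The ring in both drawings has five carbon atoms, and neither side carries a formal charge. On the left, boron bears two methoxy groups and stands on C3, which is joined to C1 and C9 and carries one hydrogen. C1 is doubly bonded to C4, C7 is doubly bonded to C9, and C4-C7 is the single bond between the two double bonds. C7 bears the methoxy group of the ring. On the right, boron stands on C1, and the double bonds lie between C3 and C9 and between C4 and C7. C1 and C3 are neighbours in the ring, so boron goes to the adjacent carbon. In the drawing, C3-C9 and C4-C7 rise to double bonds, while C1-C4 and C7-C9 drop to single bonds.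

What remains open is the cost of this passage and the way the atoms stand along it. Throughout, energies are given in electronic energy at B3LYP-D3(BJ)/def2-SVP in the gas phase and a barrier is counted from the minimum at the reactant end of the path, unless something else is named. Here the bond orders are of Wiberg's kind, in the IAO basis and the charges are IAO charges.

Look at B5, C1 and C3 on the climb: once 24% of the stretch of the path in which the bonds change lies behind, the electronic energy at B3LYP-D3(BJ)/def2-SVP in the gas phase has come to 7.5 kcal/mol above the minimum at the reactant end of the path; B5-C1 measures 2.14 Å (bond order 0.15), B5-C3 measures 1.63 Å (0.81). Along the path the bonds change in one stage.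

Where does the transition state lie? The transition state comes at 52% of the stretch of the path in which the bonds change. What do B5-C1 and B5-C3 measure there? Once 52% of the stretch of the path in which the bonds change lies behind, the electronic energy at B3LYP-D3(BJ)/def2-SVP in the gas phase has come to 16.2 kcal/mol above the minimum at the reactant end of the path; B5-C1 measures 1.80 Å (bond order 0.50), B5-C3 measures 1.82 Å (0.48). How far have the two bonds moved in bond order at that point? The two forming and breaking bonds have made 52% of their change in bond order at the transition state, on average: by that measure (under 40% early, over 60% late) it is central; where it lies on the way, in per cent of the stretch, is another measure.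

How high is the barrier? The calculation gives a barrier of 16.2 kcal/mol in electronic energy above the minimum at the reactant end of the path at B3LYP-D3(BJ)/def2-SVP in the gas phase. Beside it stands a barrier of 17.2 kcal/mol in electronic energy above the minimum at the reactant end of the path at ωB97M-V/def2-TZVP//B3LYP-D3(BJ)/def2-SVP in the gas phase.

Beyond the saddle point, the atoms to look at are again B5, C1 and C3: once 97% of the stretch of the path in which the bonds change lies behind, the electronic energy at B3LYP-D3(BJ)/def2-SVP in the gas phase has come to 5.7 kcal/mol above the minimum at the reactant end of the path; B5-C1 measures 1.61 Å (bond order 0.84), B5-C3 measures 2.28 Å (0.10). The path goes on beyond the point at 97% of that stretch: the energy there is still 2.5 kcal/mol above the minimum at the product end of the path. For the whole step the calculation finds a 3.2 kcal/mol reaction energy in electronic energy between the minima at the two ends of the path at B3LYP-D3(BJ)/def2-SVP in the gas phase.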